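The question: what happens, bond by bond, along the path of `C[B:2](C)[CH2:6]/[CH:7]=[CH:9]/c1ccc(F)cc1>>C[B:2](C)[C@H:9](c1ccc(F)cc1)[CH:7]=[CH2:6]`, and how high is the climb?

In the structure on the left, B2 carries two methyl groups and is bonded to the methylene carbon C6. C6 is joined to C7, C7 is double-bonded to C9, and C9 bears a phenyl ring with fluorine in the para position. In the structure on the right, C9 carries boron, the ring and a vinyl group. Read from the drawing, B2-C9 forms and B2-C6 breaks, while C6-C7 rises to a double bond and C7-C9 drops to a single bond. Boron thus passes from one end of the three-carbon unit to the other.

The step drawn here, read from left to right, is a 1,3-borotropic shift of an allylboron compound.

The forecaster reasoned that the empty orbital on boron would make the migration cheap. It argued that the ring would be conjugated with the double bond in the reactant and would lose that conjugation in the product. It reasoned that this loss would add to the barrier. The forecaster concluded that the product should lie above the reactant and that the transition state should therefore resemble the product. It reasoned that the new bond at the more substituted carbon C9 should be the more demanding event. The forecaster expected B2-C6 to loosen ahead of the formation of B2-C9, all in one concerted stage through one transition state.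

Energies are given in electronic energy at B3LYP-D3(BJ)/def2-SVP in the gas phase, unless something else is named, and a barrier is counted from the minimum at the reactant end of the path. Further, by bond order is meant the Wiberg bond order in the IAO basis, by charge the IAO charge.

For B2 and the carbons C6 and C9, at 25% of the stretch of the path in which the bonds change the electronic energy at B3LYP-D3(BJ)/def2-SVP in the gas phase is 6.1 kcal/mol above the minimum at the reactant end of the path, with B2-C9 at 2.50 Å (bond order 0.15), B2-C6 at 1.61 Å (0.91).

Where does the transition state lie? The transition state comes at 66% of the stretch of the path in which the bonds change. As for the character of this saddle point, the blind forecast that the transition state would be late holds: judged by how far the bond changes have come at the transition state, 61% on average (under 40% early, over 60% late), the transition state is late; the per cent of the stretch says where it lies on the way, which is another measure.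

How high is the barrier? The calculation gives a barrier of 13.1 kcal/mol in electronic energy above the minimum at the reactant end of the path at ωB97M-V/def2-TZVP//B3LYP-D3(BJ)/def2-SVP in the gas phase, beside a barrier of 16.4 kcal/mol in electronic energy above the minimum at the reactant end of the path at B3LYP-D3(BJ)/def2-SVP in the gas phase. The blind forecast of 17.0 kcal/mol for the barrier in electronic energy above the minimum at the reactant end of the path at B3LYP-D3(BJ)/def2-SVP in the gas phase lies 0.6 kcal/mol over the calculated value and counts as a hit.

Now the two bonds at B2. B2-C9 reaches half of its change at 57% of the stretch of the path in which the bonds change. B2-C6 reaches half of its change at 64% of that stretch. On the sequence, the blind forecast that B2-C6 would change before B2-C9 along the path is one that the numbers lean against: they put B2-C9 ahead, though not by enough on every measure for a firm call. The forecast that the path would run in one stage holds: along the path the bonds change in one stage.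

Back at B2 and its carbons, at 100% of the stretch of the path in which the bonds change the electronic energy at B3LYP-D3(BJ)/def2-SVP in the gas phase is 9.1 kcal/mol above the minimum at the reactant end of the path, with B2-C9 at 1.61 Å (bond order 0.89), B2-C6 at 2.69 Å (0.11).

At 100% of that stretch the path is not yet at its end: the energy there lies 3.1 kcal/mol above the minimum at the product end of the path. For the step as a whole the calculation finds a 6.0 kcal/mol reaction energy in electronic energy between the minima at the two ends of the path at B3LYP-D3(BJ)/def2-SVP in the gas phase.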